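Student: What happens, bond by bond, when `F[C@H:4]1[CH2:9][CH:5]=[N:6]1>>F/[CH:4]=[N:6]\[CH:5]=[CH2:9]` runs from left to right?

Tutor: Start with the drawing. The fluorine stands on C4, which also carries one hydrogen and is bonded to N6 and C9. C9 is a methylene group between C4 and C5, and C5 is joined to N6 by a double bond. These four atoms make up a four-membered ring.

The step drawn here, read from left to right, is a four-electron ring opening of a 1-azetine.

Now compare the two sides. C9-C4 breaks, and nothing new is joined, which leaves an open chain. C9-C5 rises to a double bond, N6-C4 rises to a double bond, and C5-N6 drops to a single bond. That raises several questions. How stretched is C9-C4 at the saddle point? How far have the other three bonds moved by then? Does either end of the breaking bond take up charge? And how high is the climb?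

Bond orders are Wiberg bond orders in the IAO basis and charges are IAO charges, at B3LYP-D3(BJ)/def2-SVP.

The ring starts with C9-C4 measuring 1.55 Å at the reactant end of the path, and the saddle point has C9-C4 measuring 2.12 Å at the transition state. That stretched bond keeps a C9-C4 bond order of 0.54. C9-C4 has covered 48% of the way to its product bond order. The remaining three bonds stand at a C9-C5 bond order of 1.36, an N6-C4 bond order of 1.34 and a C5-N6 bond order of 1.53. This is a central transition state, and the path has a single stage.

Next, the two carbons of the breaking bond. C9 goes from a charge of -0.31 e on C9 at the reactant end of the path to a charge of -0.36 e on C9 at the transition state. C4, the carbon with the fluorine, goes from a charge of 0.30 e on C4 at the reactant end of the path to a charge of 0.31 e on C4 at the transition state.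

That leaves the energy. Energies are given in electronic energy at ωB97X-D/def2-TZVP//B3LYP-D3(BJ)/def2-SVP in the gas phase, unless something else is named, and a barrier is counted from the reactant at its lowest located minimum. For this opening, the calculation arrives at a barrier of 44.8 kcal/mol in electronic energy above the reactant at its lowest located minimum at ωB97X-D/def2-TZVP//B3LYP-D3(BJ)/def2-SVP in the gas phase.

What does a surrounding medium do to that climb? Going from the gas phase to the SMD (solvation model based on density) continuum model of acetonitrile at B3LYP-D3(BJ)/def2-SVP, in electronic energy, raises the barrier, counted from the reactant at its lowest located minimum, by 2.5 kcal/mol.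

And where does the open chain `C=C/N=C\F` end up? The step closes with a reaction energy in electronic energy between the separate, relaxed molecules of the two sides at ωB97X-D/def2-TZVP//B3LYP-D3(BJ)/def2-SVP in the gas phase that comes to -9.1 kcal/mol.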